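What does the transition state look like in `CC(=O)[C:9](C)=[N+:8]=[N-:3].FC[C:6]#[CH:2]>>CC(=O)[C@@:9]1(C)[N:8]=[N:3][CH:2]=[C:6]1CF`, and how high is its barrier?

The forecaster reasoned that the acetyl group on C9 would pull electron density from the diazo system. It concluded that the dipole would be no strong donor. The forecaster judged the fluoromethyl group on C6 to be mildly withdrawing too, so it expected a mediocre orbital match between the two molecules. It reasoned that the barrier would then stand somewhat above that of a bare diazo compound meeting a bare alkyne.

As drawn, from left to right, this step is a 1,3-dipolar cycloaddition of a diazo compound to an alkyne.

Partner A is `CC(=O)[C:9](C)=[N+:8]=[N-:3]`, which bears N3, N8 and C9, and partner B is `[CH:2]#[C:6]CF`, which bears C2 and C6.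

Let us read the drawing slowly. C9 carries the acetyl group and a methyl group, and it is joined to N8, which is joined to N3. On the other molecule, C6 carries the fluoromethyl group and C2 is the terminal carbon of the triple bond. Two bonds form, C9-C6 and N3-C2. The product `CC(=O)[C@@:9]1(C)[N:8]=[N:3][CH:2]=[C:6]1CF` has a ring of five atoms, made of C9, N8, N3, C2 and C6.

Next comes the geometry. The forecaster reasoned that the diazo carbon would be the nucleophilic end of the dipole and that the terminal alkyne carbon would be the accessible electrophilic end. The forecaster expected the carbon-carbon bond to run ahead of the nitrogen-carbon bond for that reason. It expected both contacts to stay far from their final lengths and the alkyne to be only slightly bent, and it concluded that the transition state would be early.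

Let us begin the calculation with the frontier orbitals of the two partners. The gap from the HOMO of partner A to the LUMO of partner B at B3LYP-D3(BJ)/def2-SVP, 6.6 eV, is larger than the gap from the HOMO of partner B to the LUMO of partner A at B3LYP-D3(BJ)/def2-SVP, 5.8 eV.

Bringing the two molecules into their saddle-point shapes costs energy, and that is the next question. For the energies, one convention applies: unless something else is named, barriers are counted from the complex of the two partners and given in electronic energy, in the gas phase, at ωB97M-V/def2-TZVP//B3LYP-D3(BJ)/def2-SVP. The price of the shapes comes out like this: the electronic distortion energy of partner A at B3LYP-D3(BJ)/def2-SVP in the gas phase, 19.9 kcal/mol, is larger than that of partner B, 10.4 kcal/mol. Against that stands an electronic interaction energy of -18.9 kcal/mol between the two distorted partners at the transition state at B3LYP-D3(BJ)/def2-SVP in the gas phase.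

Now the height of the climb itself. In the calculation, one set of structures, the saddle point and the minima on both sides as optimised at B3LYP-D3(BJ)/def2-SVP, gives a barrier in electronic energy above the complex of the two partners in the gas phase of 18.5 kcal/mol at B3LYP-D3(BJ)/def2-SVP, 20.1 kcal/mol at B3LYP-D3(BJ)/def2-TZVP, 22.7 kcal/mol at M06-2X/def2-TZVP, 17.2 kcal/mol at PBE0-D3(BJ)/def2-SVP and 20.8 kcal/mol at ωB97M-V/def2-TZVP.

The blind forecast of 20.0 kcal/mol for the barrier in electronic energy above the complex of the two partners at ωB97M-V/def2-TZVP//B3LYP-D3(BJ)/def2-SVP in the gas phase lies 0.8 kcal/mol under the calculated value and counts as a hit.

The path runs on to the ring, with a -46.5 kcal/mol reaction energy in electronic energy between the minima at the two ends of the path at ωB97M-V/def2-TZVP//B3LYP-D3(BJ)/def2-SVP in the gas phase.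

Turn now to the saddle point itself. For the forming C9-C6 bond, the optimised structure has a C9-C6 distance of 2.31 Å at the transition state.

The forecast of 2.25 Å for C9-C6 is 0.06 Å shorter than the calculated value and counts as a hit.

The other contact, at the nitrogen end, has an N3-C2 distance of 2.16 Å.

The forecast of 2.40 Å for N3-C2 is 0.24 Å longer than the calculated value.

The two bonds finish with a C9-C6 distance of 1.50 Å at the product end of the path and an N3-C2 distance of 1.42 Å.

How far have the electrons moved by then? The bond orders are of Wiberg's kind, in the IAO basis and the charges are IAO charges, at B3LYP-D3(BJ)/def2-SVP. The saddle point shows a C9-C6 bond order of 0.27 at the transition state and an N3-C2 bond order of 0.33. The bonds already present in the two molecules show a C9-N8 bond order of 1.25, a C6-C2 bond order of 2.51 and an N8-N3 bond order of 2.26.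

Along the path the bonds change in one stage. C9-C6 has made 27% of its change in bond order at the transition state, and N3-C2 has made 29% of its change in bond order. At the transition state, N3-C2 and C9-C6 are about equally far along, with a synchronicity of 0.97 at the transition state. The forecast that the carbon-carbon bond would run ahead does not hold. The two forming bonds have made 28% of their change in bond order on average at the transition state.

The blind forecast that the transition state would be early holds: this is an early transition state.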